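`CC(=O)[C@@H:6]1[CH:7]=[CH:9][CH2:8][S@:1](=O)[O:5]1>>CC(=O)/[CH:6]=[CH:7]/[CH:9]=[CH2:8].O=[S:1]=[O:5]`

`O=[N+]([O-])c1cccc([C@H:6]2[CH:7]=[CH:9][CH2:8][S@@:1](=O)[O:5]2)c1>>O=[N+]([O-])c1cccc(/[CH:6]=[CH:7]/[CH:9]=[CH2:8])c1.O=[S:1]=[O:5]`

Each of the two reactions drawn here, read from left to right, is a retro-hetero-Diels-Alder loss of sulfur dioxide from a sultine to a diene.

Same in both: a six-membered ring of C6, C7, C9, C8, S1 and O5. C7 and C9 are joined by the ring's one carbon-carbon double bond, and C8 is a methylene between C9 and S1. S1 sits between C8 and O5 and carries a second oxygen outside the ring, doubly bonded and unlabelled. O5 closes the ring back to C6.

The bond changes are also shared by the acetyl member and the 3-nitrophenyl member. C8-S1 breaks. C6-O5 breaks. The drawing has no new connection between atoms that started apart. In the same step, C9-C7 drops to a single bond, C8-C9 rises to a double bond, C7-C6 rises to a double bond, and O5-S1 rises to a double bond.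

The one change is the group on C6, an atom that loses a bond in the reaction, so the group stands directly on a reacting atom. In the acetyl member, that group is a methyl ketone unit attached through its carbonyl carbon. In the 3-nitrophenyl member, it is a benzene ring attached directly to C6, with a nitro group meta to that attachment.

Each reaction gives two products. One is sulfur dioxide, holding S1, O5 and the unlabelled oxygen. The other is an open chain running C6, C7, C9, C8, with a methylene end at C8, the varied group still on C6, and the double bond at C7-C6 drawn trans.

The numbers compared are electronic energies at B3LYP-D3(BJ)/def2-SVP; both members' barriers are counted from the reactant at its lowest located minimum; both media use one set of geometries, optimised in the gas phase; a gap is called only where it is larger than 1.0 kcal/mol.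

The acetyl member comes to a barrier of 21.3 kcal/mol in the gas phase, the 3-nitrophenyl member to one of 17.2 kcal/mol, a gap of 4.1 kcal/mol with the 3-nitrophenyl member as the lower.

In a conductor-like polarizable continuum model of acetonitrile one finds a barrier of 20.3 kcal/mol for the acetyl member and of 16.5 kcal/mol for the 3-nitrophenyl member: the two lie 3.8 kcal/mol apart, and the 3-nitrophenyl member has the lower barrier.

Set against the gas phase, the conductor-like model of acetonitrile moves the acetyl member's barrier by -1.0 kcal/mol and the 3-nitrophenyl member's by -0.7 kcal/mol; the gap between the two, counted as the 3-nitrophenyl member's barrier less the acetyl member's, changes from -4.1 kcal/mol to -3.8 kcal/mol, by 0.3 kcal/mol.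

Among 240 counted pairs that 221 reactions of the class form, barriers move by 0.5 kcal/mol in the median, gaps by 0.3 kcal/mol, each taken without its sign; in eight of ten pairs the gap moves by 0.7 kcal/mol at most; counted over the 117 pairs whose gap is called in the gas phase: the same order in the conductor-like model of acetonitrile in 109, the other order in none, too close to call in 8; this pair is among those counted.

Turning to a further pair of the class, what the gap is in the gas phase serves as the estimate in the conductor-like model of acetonitrile, and eight of ten stay within 0.7 kcal/mol of that; a barrier by itself moves by 0.5 kcal/mol in the median, more than a gap (0.3 kcal/mol) but less than twice as far; the 0.7 kcal/mol comes from the spread of the gaps' moves and says nothing of the error of the continuum model.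

This pair's own move of the gap, 0.3 kcal/mol, lies within the 0.7 kcal/mol that covers eight cases of ten; the order of the two holds, with the 3-nitrophenyl member the lower in the gas phase as in the conductor-like model of acetonitrile.

How often such an estimate holds was counted on some computed cases of the class; for further cases it may hold less often.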